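`C[S@:6]([CH2:4][CH3:5])=[N:7]S(=O)(=O)CC#N`

H5-N7 has to be made, and H5-C5 and C4-S6 have to be broken, in the step `C[S@:6]([CH2:4][CH3:5])=[N:7]S(=O)(=O)CC#N>>[CH2:5]=[CH2:4].C[S:6][NH:7]S(=O)(=O)CC#N`.

The step drawn here, read from left to right, is a syn elimination of a sulfilimine over five centres, the nitrogen taking the beta hydrogen, giving an alkene and a sulfenamide.

What is the starting molecule? It is the sulfilimine `[CH3:5][CH2:4][S@@:6](C)=[N:7]S(=O)(=O)CC#N`, drawn with a defined configuration at its sulfur, S6.

What sits at that sulfur? S6 carries three groups as drawn: a methyl group, an ethyl group attached through C4, and N7, to which it is drawn with a double bond.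

What sits at the two carbons of the ethyl group? C4 is a methylene bonded to S6 and C5. C5 is the terminal carbon, with three hydrogens, and H5 is one of them.

What sits at the nitrogen? N7 carries no hydrogen in the sulfilimine. Its other neighbour is a sulfonyl sulfur, and that sulfur bears two oxygens and a methylene carrying the cyano group.

What is new in the products? C5-C4 rises to a double bond in ethene, `[CH2:5]=[CH2:4]`, where each carbon bears two hydrogens. The sulfenamide `C[S:6][NH:7]S(=O)(=O)CC#N` holds the new H5-N7 bond, S6-N7 drops to a single bond, and S6 now bears the methyl group and N7.

Measured from the reactant at its lowest located minimum, the two barriers share one level, B3LYP-D3(BJ)/def2-SVP, which also gave geometries and harmonic frequencies; the gas counts as ideal, 1 atm, 298.15 K; in this class one molecule passes through the saddle point. Zero-point energy, thermal enthalpy and entropy all change on the way up; the first two changes, and minus the temperature times the third, make the electronic barrier a free energy of activation. The electronic barrier of this step, 23.7 kcal/mol, becomes 20.2 kcal/mol in free energy: the correction amounts to -3.5 kcal/mol. Counted over 95 of the class's steps, the correction has a median of -3.6 kcal/mol; the middle four fifths reach from -4.2 kcal/mol to -3.1 kcal/mol; the step told here lies inside that range. The class's lesson for a further step: electronic barrier less 3.6 kcal/mol for the barrier in free energy; a margin of 0.6 kcal/mol covered at least four in five counted steps. Checked on this step itself: 20.1 kcal/mol from the rule, 20.2 kcal/mol from the calculation, a distance of 0.1 kcal/mol, inside the margin. This step's electronic barrier is better taken from ωB97M-V/def2-TZVP, which on the same geometries gives 35.8 kcal/mol.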